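`Fc1ccc([C:4]#[N+:9][O-:5])cc1.C[C:6](Cl)=[CH2:1]`

What does it do to the barrier of this cycloaddition if the chlorine on C6 of the alkene is swapped for a methyl group?

Good question, and we can begin with the drawings, before any energy. The dipole is the same in both reactions: `[O-:5][N+:9]#[C:4]c1ccc(F)cc1`, with the fluorophenyl ring on C4, then N9, then O5. N9 carries a formal positive charge and O5 a formal negative one. The chloro member takes the alkene `[CH2:1]=[C:6](C)Cl`, and the methyl member takes the alkene `[CH2:1]=[C:6](C)C`. In each alkene the terminal carbon C1 carries two hydrogens, while C6 carries a methyl group and the group that varies. The whole chloro reaction is `Fc1ccc([C:4]#[N+:9][O-:5])cc1.C[C:6](Cl)=[CH2:1]>>C[C@:6]1(Cl)[O:5][N:9]=[C:4](c2ccc(F)cc2)[CH2:1]1`. Two bonds form, C4-C1 and O5-C6, and the drawn product ring holds five atoms. As drawn, C1-C6 drops to a single bond and C4-N9 drops to a double bond. The change therefore sits directly on a reacting atom, C6, which gains a bond to O5, and C1 stands next to it.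

What might one predict from that alone? The forecaster reasoned that the difference between the members would be electronic. It assumed that donation from the dipole into the empty orbital of the alkene would be the decisive interaction. It expected a second methyl group to raise that empty orbital and weaken this interaction. It expected chlorine to lower that orbital and give a better match with the dipole. The forecaster concluded that the chloro member would have the lower barrier, and it guessed how wide the gap would be.

Barriers are counted from the separated molecules; unless something else is named they are given in electronic energy, in the gas phase, at ωB97M-V/def2-TZVP//B3LYP-D3(BJ)/def2-SVP. As to the order of the two members, the blind forecast that the chloro member would have the lower barrier does not hold: the barrier in electronic energy above the separated molecules at ωB97M-V/def2-TZVP//B3LYP-D3(BJ)/def2-SVP in the gas phase for the chloro member, 15.0 kcal/mol, is higher than that for the methyl member, 13.1 kcal/mol. The blind forecast of 1.5 kcal/mol for the gap by which the chloro member would lie below the other, both barriers taken in electronic energy above the separated molecules at ωB97M-V/def2-TZVP//B3LYP-D3(BJ)/def2-SVP in the gas phase, came out 3.4 kcal/mol too large. In the calculation, the barrier in electronic energy above the separated molecules at ωB97M-V/def2-TZVP//B3LYP-D3(BJ)/def2-SVP in the gas phase of the chloro member lies 1.9 kcal/mol above that of the methyl member.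

Now turn to the transition states of the two members, where the reacting atoms form a ring of five atoms. Take the bond at the varied carbon, O5-C6, and with it C4-C1 at the other end of the alkene. Bond orders are Wiberg bond orders in the IAO basis, at B3LYP-D3(BJ)/def2-SVP. For these forming bonds, the two members are about the same in the mean share of their change in bond order that the two forming bonds have made, the share of its change in bond order that C4-C1 has made and the share of its change in bond order that O5-C6 has made, all at the transition state. On the position of the saddle point along the path, the transition state is early in both members.

How evenly do the bonds change in each member? Here the synchronicity at the transition state of the chloro member, 0.75, is smaller than that at the transition state of the methyl member, 0.81. Where the step ends is the next thing to ask, and for the finished ring the reaction energy in electronic energy between the separate, relaxed molecules of the two sides at ωB97M-V/def2-TZVP//B3LYP-D3(BJ)/def2-SVP in the gas phase for the chloro member, -53.8 kcal/mol, is lower than that for the methyl member, -52.7 kcal/mol. The method used for the geometries supplies a second pair of barriers, and there the barrier in electronic energy above the separated molecules at B3LYP-D3(BJ)/def2-SVP in the gas phase for the chloro member, 10.0 kcal/mol, is higher than that for the methyl member, 8.2 kcal/mol.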